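`Cc1cc(-c2cccc(C#N)c2)c[c:8]([N:7]=[N+:5]=[N-:2])[n:9]1`

I begin with what the drawing gives me. There is a six-membered ring with one nitrogen in it, N9. Two ring atoms flank N9. One is C8, and C8 carries the azide chain: N7, N5 and N2 in a row, with N7 on the ring carbon and N2 at the free end. The other neighbour of N9 carries a methyl group. The ring carbon opposite N9 carries a phenyl ring, and that phenyl ring has a cyano group meta to the bond between the two rings. The drawing puts a formal positive charge on N5 and a formal negative charge on N2.

Now the step itself: `Cc1cc(-c2cccc(C#N)c2)c[c:8]([N:7]=[N+:5]=[N-:2])[n:9]1>>Cc1cc(-c2cccc(C#N)c2)c[c:8]2[n:7][n:5][n:2][n:9]12`. I read the two sides. N2 ends up bonded to N9, so N9-N2 forms. That is the one bond the drawing marks as new. The right-hand side has a new ring of five atoms, four of them nitrogen, fused to the old ring of six. The methyl group, the phenyl ring and the cyano group stand on both sides as they were. The two formal charges are gone on the right.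

The step drawn here, read from left to right, is an azide-tetrazole ring closure.

One convention: the setting, unless another is named: electronic energy, B3LYP-D3(BJ)/def2-SVP, the gas phase, with a barrier measured from the minimum at the reactant end of the path. Another: the bond orders are of Wiberg's kind, in the IAO basis.

I commit to one pair of atoms from here on: N9 and N2. Along the path the bonds change in one stage. How far apart are N9 and N2 at the opening point I take, and what is the energy there? 3% of the way along the stretch of the path in which the bonds change, the electronic energy at B3LYP-D3(BJ)/def2-SVP in the gas phase lies 14.1 kcal/mol above the minimum at the reactant end of the path; N9-N2 measures 2.44 Å (bond order 0.09).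

Where does the transition state lie? The transition state lies at 47% of the stretch of the path in which the bonds change.

How high is the barrier? The calculation gives a barrier of 20.0 kcal/mol at B3LYP-D3(BJ)/def2-SVP in the gas phase, in electronic energy, above the minimum at the reactant end of the path. Beside it stands a barrier of 19.8 kcal/mol at ωB97M-V/def2-TZVP//B3LYP-D3(BJ)/def2-SVP in the gas phase, in electronic energy, above the minimum at the reactant end of the path.

How far has N9-N2 come at that saddle point? At the transition state the forming bond stands at 36% of its change in bond order; under 40% counts as early and over 60% as late, so it is early; the per cent of the stretch measures something else, the place on the way.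

Back to N9 and N2. What do they show at the next point I take? 51% of the way along the stretch of the path in which the bonds change, the electronic energy at B3LYP-D3(BJ)/def2-SVP in the gas phase lies 19.9 kcal/mol above the minimum at the reactant end of the path; N9-N2 measures 1.95 Å (bond order 0.49).

The path goes on beyond the point at 51% of that stretch: the energy there is still 20.0 kcal/mol above the minimum at the product end of the path. Next comes a -0.1 kcal/mol reaction energy at B3LYP-D3(BJ)/def2-SVP in the gas phase, in electronic energy, between the minima at the two ends of the path.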